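`c1csc([C:7]#[N+:8][O-:9])c1.C/[CH:4]=[CH:2]\[N+](=O)[O-]`

Five atoms form the ring in which the bonds change: C7, N8 and O9 of one partner, C4 and C2 of the other. The step as drawn is `c1csc([C:7]#[N+:8][O-:9])c1.C/[CH:4]=[CH:2]\[N+](=O)[O-]>>C[C@@H:4]1[C:7](c2cccs2)=[N:8][O:9][C@@H:2]1[N+](=O)[O-]`. The step drawn here, read from left to right, is a 1,3-dipolar cycloaddition of a nitrile oxide to an alkene.

Each partner can be read from its drawing. In `[O-:9][N+:8]#[C:7]c1cccs1` the chain O9, N8, C7 ends at a thiophene ring, joined through the ring carbon next to sulfur. N8 bears a formal plus charge and O9 a formal minus charge. In `C/[CH:4]=[CH:2]\[N+](=O)[O-]`, C4 carries a methyl group, C2 carries a nitro group, and a double bond joins C4 to C2. C2 and C4 each bear one hydrogen.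

Two bonds form, C7-C4 and O9-C2, and they close the ring. C4-C2 drops to a single bond. C7-N8 is drawn triple on the left and double on the right. The ring of the product reads C4, C7, N8, O9, C2 and back to C4. The formal charges on N8 and O9 are gone from the drawing there. The methyl group stays on C4, the nitro group on C2 and the thiophene ring on C7. Both C2 and C4 are drawn as stereocentres in the product.

For energies and distances the drawing is silent, and the calculation takes over. The setting, unless another is named: electronic energy, B3LYP-D3(BJ)/def2-SVP, the gas phase, with a barrier measured from the complex of the two partners. The bond orders are of Wiberg's kind, in the IAO basis. The path runs in one stage.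

The pairs of atoms to watch along it are C7 with C4 and O9 with C2. The point at 3% of the stretch of the path in which the bonds change has an electronic energy at B3LYP-D3(BJ)/def2-SVP in the gas phase of 10.2 kcal/mol above the complex of the two partners, with 2.52 Å for C7-C4 (bond order 0.07), 2.54 Å for O9-C2 (0.05).

Where does the transition state lie? The transition state comes at 35% of the stretch of the path in which the bonds change.

How high does it stand? The calculation puts the climb at a barrier of 17.1 kcal/mol above the complex of the two partners, in electronic energy at B3LYP-D3(BJ)/def2-SVP in the gas phase, beside a barrier of 18.9 kcal/mol above the complex of the two partners, in electronic energy at ωB97M-V/def2-TZVP//B3LYP-D3(BJ)/def2-SVP in the gas phase.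

How far has the making of the two new bonds come at that saddle point? At the transition state the two forming bonds stand, on average, at 29% of their change in bond order; under 40% counts as early and over 60% as late, so it is early; the per cent of the stretch measures something else, the place on the way.

On the product side of the saddle point the pairs to read are again C7 with C4 and O9 with C2. The point at 76% of the stretch of the path in which the bonds change has an electronic energy at B3LYP-D3(BJ)/def2-SVP in the gas phase of 4.8 kcal/mol below the complex of the two partners, with 1.64 Å for C7-C4 (bond order 0.87), 1.83 Å for O9-C2 (0.69). The path goes on beyond the point at 76% of that stretch: the energy there is still 30.2 kcal/mol above the minimum at the product end of the path. The calculation gives a reaction energy that comes to -35.0 kcal/mol between the minima at the two ends of the path, in electronic energy at B3LYP-D3(BJ)/def2-SVP in the gas phase. On the same geometries the more reliable ωB97M-V/def2-TZVP gives this step a reaction energy of -45.8 kcal/mol.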